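`[cH:1]1[cH:11][n:7][n:3][cH:6][n:4]1.CC/[CH:2]=[CH:8]/[N+](=O)[O-]>>CC[C@@H:2]1[C@@H:6]2[N:3]=[N:7][C@@H:11]([CH:1]=[N:4]2)[C@H:8]1[N+](=O)[O-]`

`[cH:1]1[cH:11][n:7][n:3][cH:6][n:4]1.CC(C)(C)/[CH:2]=[CH:8]/[N+](=O)[O-]>>CC(C)(C)[C@@H:2]1[C@@H:6]2[N:3]=[N:7][C@@H:11]([CH:1]=[N:4]2)[C@H:8]1[N+](=O)[O-]`

The two reactions shown share their class: either one, taken from left to right as drawn, is a Diels-Alder reaction of an azine with an alkene or allene.

The ethyl member and the tert-butyl member differ in one group, the substituent on C2: an ethyl group in the ethyl member, a tert-butyl group in the tert-butyl member. On the left-hand side of each reaction stand two molecules. One is the same in both members: a six-membered azine ring of three carbon and three nitrogen atoms. The other is an alkene, with C2 doubly bonded to C8, the nitro group on C8 and the varied group on C2. The right-hand side of each reaction is one bicyclic molecule. It has two bonds that the left-hand side lacks: C11-C8 forms and C6-C2 forms. C11 and C6 stand opposite each other in the azine ring, so the two alkene carbons span that ring. No link between atoms is gone from the left-hand side. C8-C2 drops to a single bond. In the azine ring, C11-N7, N3-C6, C1-C11 and C6-N4 each drop to a single bond, while N7-N3 and C1-N4 each rise to a double bond. On both sides the varied group sits directly on C2, which carries the new bond C6-C2 on the right-hand side and is next to C8.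

Lower means further towards the negative; at 1.0 kcal/mol or less apart, two reaction energies are too close to call; at neither level is a structure relaxed again: reactants and products stand as optimised at B3LYP-D3(BJ)/def2-SVP; gas phase and electronic energy are common to the four reaction energies; either member's reaction energy is a difference between the separate, relaxed molecules of the two sides: right-hand side less left-hand side.

Taken at B3LYP/def2-SVP, the reaction energy is -3.7 kcal/mol in the ethyl member's case and -1.2 kcal/mol in the tert-butyl member's: the ethyl member is lower in reaction energy by 2.5 kcal/mol.

For the reaction energy at B3LYP-D3(BJ)/def2-SVP the calculation returns -13.8 kcal/mol for the ethyl member and -13.4 kcal/mol for the tert-butyl member; with a difference of 0.4 kcal/mol no lower member is named.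

Subtracting the ethyl member's reaction energy from the tert-butyl member's gives the energy of a formal exchange: the tert-butyl member's reaction forwards, the ethyl member's backwards.

On going from B3LYP/def2-SVP to B3LYP-D3(BJ)/def2-SVP the reaction energy of the ethyl member shifts by -10.1 kcal/mol, the one of the tert-butyl member by -12.2 kcal/mol; the difference between the two changes by 2.1 kcal/mol, from +2.5 kcal/mol to +0.4 kcal/mol.

The count for this class covers 319 pairs built from 277 reactions: a pair's difference changes by a median of 1.0 kcal/mol, against 10.3 kcal/mol for a reaction energy alone, both as sizes; in eight pairs out of ten the change is 2.0 kcal/mol or less; ranking is possible at B3LYP/def2-SVP for 261 pairs: at B3LYP-D3(BJ)/def2-SVP the ranking comes out the same in 209, opposite in 1, too close to call in 51; this pair is one of the pairs counted for the class.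

Looking ahead to the next pair of this class, no correction is applied: the difference at B3LYP/def2-SVP is taken over at B3LYP-D3(BJ)/def2-SVP, and eight times out of ten that misses by 2.0 kcal/mol or less; in 209 of the 261 ranked pairs the lower member stays the same; for a single reaction energy the median shift is 10.3 kcal/mol: at least twice a difference's 1.0 kcal/mol; the accuracy of either level is not what these counts test.

The rule, applied to this pair, misses by 2.1 kcal/mol, outside the 2.0 kcal/mol allowed; at B3LYP/def2-SVP the lower reaction energy belongs to the ethyl member; at B3LYP-D3(BJ)/def2-SVP the call is too close.

How often such an estimate holds was counted on some computed cases of the class; for further cases it may hold less often.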